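`Cl[C:6]([CH+][C:9](Cl)=[CH2:7])=[CH2:2]`

The question is which bonds change in this step and what its barrier comes to at two levels of theory, set beside the other steps of its class. Chlorine stands on C6 and on C9, and each of these carbons is bonded to a methylene end, C2 and C7 respectively, in the reaction as drawn: `Cl[C:6]([CH+][C:9](Cl)=[CH2:7])=[CH2:2]>>Cl[C+:6]1C=[C:9](Cl)[CH2:7][CH2:2]1`. The step drawn here, read from left to right, is a 4 pi electrocyclic ring closure of a pentadienyl cation.

The reactant `[CH2:2]=[C:6](Cl)[CH+][C:9](=[CH2:7])Cl` is an open chain of five carbons, running C2, C6, an unlabelled methine carbon, C9, C7. Its one positive charge is drawn on that methine carbon, which bears a single hydrogen and stands between the two chlorine-bearing carbons. Double bonds are drawn at both ends of the chain, C2-C6 and C9-C7. C2 and C7 each bear two hydrogens and no other group. Exchanging C2 with C7 and C6 with C9 gives the same drawn structure.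

Between the two sides of the reaction, C2-C7 forms and joins the two methylene ends. C2-C6 drops to a single bond, and C9-C7 drops to a single bond. No bond breaks, and both chlorines stay where they are drawn. The product `Cl[C:9]1=C[C+:6](Cl)[CH2:2][CH2:7]1` contains a five-membered carbocycle, which the reactant lacks. In it, C2 and C7 are adjacent methylene members of the ring. C6 bears chlorine and the formal positive charge. C9 bears the other chlorine and the one double bond drawn in the product, which joins it to the methine carbon, and that carbon is the ring member between C6 and C9.

Electronic energies in the gas phase, barriers from the reactant at its lowest located minimum; both levels on geometries from B3LYP-D3(BJ)/def2-SVP. 6.1 kcal/mol at M06-2X/def2-TZVP, 4.9 kcal/mol at ωB97M-V/def2-TZVP: this step's barrier moves by -1.2 kcal/mol between the two. Over 188 steps of the class, computed alike, that change has a median of -1.2 kcal/mol; its middle eight tenths run from -1.7 kcal/mol to -0.8 kcal/mol: this step lies inside that span. For a next step of this class computed alike: add the class's median to the barrier at M06-2X/def2-TZVP and allow for 0.5 kcal/mol: in eight of ten or more of these steps the sum lay that near the barrier at ωB97M-V/def2-TZVP. For this step the sum is 4.9 kcal/mol and the barrier at ωB97M-V/def2-TZVP 4.9 kcal/mol: 0.0 kcal/mol apart, within the allowance; with nothing added the two barriers lie 1.2 kcal/mol apart; this step is itself among the 188 steps counted.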